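Here is the problem as it is set. Acetic acid `CC(=O)O` and dimethylamine `CNC` exchange partners in the step `O=[C:8](O)[CH3:7].C[NH:2]C>>C[N:2](C)[C:8](=O)O.[CH4:7]`. How high is the barrier, and what kind of transition state is this? Bond orders (Wiberg, IAO basis) and IAO charges are ours, at B3LYP-D3(BJ)/def2-SVP on the geometries of the RGD1 data set. The saddle point and the energies are that set's own: electronic energies at B3LYP-D3/TZVP in the gas phase, each side as the set optimised it, each molecule on its own. The set assigned the saddle point to this reaction with a trained classifier, and it reports no path followed from it at a DFT level.

We read the structures. In the reactants C7 is the methyl carbon bonded to the carbonyl carbon C8, and H2 sits on the amine nitrogen N2. In the products N2 is bonded to C8, and H2 and C7 belong to methane. So N2-C8 forms and H2-C7 forms, while N2-H2 breaks and C7-C8 breaks. The reacting atoms close a ring of four atoms at the transition state.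

What would one say without a computer? The forecaster reasoned that a four-membered ring forces poor angles on the hydrogen and on the migrating methyl carbon. It reasoned that the methyl group is a poor leaving group, with nothing at C7 to carry charge. The forecaster thought the carbonyl and hydroxyl groups at C8 would help the nitrogen attack somewhat, and it expected a very high barrier all the same. The forecaster argued that the methyl must move away from C8 to reach the hydrogen, so the carbon-carbon bond should be substantially stretched. It pictured the hydrogen between nitrogen and carbon, so the nitrogen-hydrogen bond should be moderately elongated.

Now we turn to the computed energies. The calculation gives a 62.4 kcal/mol barrier above the separate reactants. The blind forecast of 68.0 kcal/mol for the barrier came out 5.6 kcal/mol too high. Beside it stands a reaction energy of -19.4 kcal/mol. For the back reaction that leaves an 81.8 kcal/mol reverse barrier above the separate products.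

Next, the shape of the ring. The optimised saddle point has lengths of 1.61 Å for H2-C7 and 1.56 Å for N2-C8 and 1.16 Å for N2-H2 and 2.24 Å for C7-C8 at the transition state. On the carbon-carbon stretch: the forecast of 2.15 Å for C7-C8 came out 0.09 Å too short, which counts as a hit. The forecast of 1.35 Å for N2-H2 came out 0.19 Å too long.

How far has each bond come? In bond order, C7-C8 stands at 69% of its change in bond order, and N2-C8 stands at 66% of its change in bond order. For the two bonds to hydrogen, N2-H2 stands at 40% of its change in bond order, and H2-C7 stands at 26% of its change in bond order. Over the whole ring, the four forming and breaking bonds have made 50% of their change in bond order on average.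

Answer: a barrier of 62.4 kcal/mol above the separate reactants at B3LYP-D3/TZVP; a central transition state. A second calculation, at the more reliable ωB97M-V/def2-TZVP//B3LYP-D3(BJ)/def2-SVP and with each molecule at its lowest located minimum, gives this step a forward barrier of 69.6 kcal/mol.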